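`CC[C:8]#[N+:5][N-:9]C.Fc1ccc([C:3]#[CH:6])cc1>>CC[c:8]1[n:5][n:9](C)[c:3](-c2ccc(F)cc2)[cH:6]1`

`CC[C:8]#[N+:5][N-:9]C.CC(C)(C)[C:3]#[CH:6]>>CC[c:8]1[n:5][n:9](C)[c:3](C(C)(C)C)[cH:6]1`

The pair shown is made of two reactions of a single class: each time, from left to right as drawn, a 1,3-dipolar cycloaddition of a nitrile imine to an alkyne.

The 4-fluorophenyl member and the tert-butyl member differ in one group: C3 carries a 4-fluorophenyl group in the one and a tert-butyl group in the other. On the left-hand side of each reaction stand two separate molecules. One is the nitrile imine, with an ethyl group on C8, a triple bond from C8 to N5, a formal plus charge on N5, and a formal minus charge and a methyl group on N9. The other is a terminal alkyne, with a triple bond between C6 and C3, a hydrogen on C6 and the varied group on C3. On the right-hand side stands one molecule with no formal charges, built around a five-membered ring of C8, N5, N9, C3 and C6. That ring has two bonds the left-hand side lacks: C8-C6, joining the nitrile imine's carbon to the alkyne's hydrogen-bearing carbon, and N9-C3, joining the methyl-bearing nitrogen to the alkyne carbon with the varied group. Gone are the triple bonds C8-N5 and C6-C3; each pair of atoms remains bonded, now by a ring bond. The varied group sits directly on C3 on both sides, so it stands on an atom whose bonds change. On the right-hand side, C3 has N9 and C6 as ring neighbours. In the 4-fluorophenyl member, the fluorine lies on the benzene ring carbon opposite the one bonded to C3. In the tert-butyl member, three methyl groups stand on the carbon bonded to C3.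

What is compared throughout is the electronic reaction energy in the gas phase; either member's reaction energy is a difference between the separate, relaxed molecules of the two sides: right-hand side less left-hand side; the structures of reactants and products were optimised once, at B3LYP-D3(BJ)/def2-SVP, and both levels use them; lower means further towards the negative; at 1.0 kcal/mol or less apart, two reaction energies are too close to call. Taken at B3LYP/def2-SVP, the reaction energy is -102.6 kcal/mol in the 4-fluorophenyl member's case and -100.2 kcal/mol in the tert-butyl member's: a difference of 2.4 kcal/mol, and the 4-fluorophenyl member lies lower. The reaction energies at B3LYP-D3(BJ)/def2-SVP are -110.4 kcal/mol (the 4-fluorophenyl member) and -108.8 kcal/mol (the tert-butyl member); the difference comes to 1.6 kcal/mol, and the lower value belongs to the 4-fluorophenyl member. The difference, the tert-butyl member's reaction energy less the 4-fluorophenyl member's, is what a formal exchange would cost or give: the tert-butyl member's reaction forwards together with the 4-fluorophenyl member's backwards. The 4-fluorophenyl member's reaction energy shifts by -7.8 kcal/mol between B3LYP/def2-SVP and B3LYP-D3(BJ)/def2-SVP; the tert-butyl member's shifts by -8.6 kcal/mol; the difference was +2.4 kcal/mol and becomes +1.6 kcal/mol: a change of 0.8 kcal/mol. For this class the count runs over 190 pairs, which draw on 199 reactions: the median sizes are 7.4 kcal/mol for the shift of a reaction energy and 0.5 kcal/mol for the change of a difference; in eight pairs out of ten the change stays at 1.1 kcal/mol or less; 147 pairs can be ranked at B3LYP/def2-SVP, and at B3LYP-D3(BJ)/def2-SVP the ranking is unchanged in 132, reversed in none and lost, as too close, in 15; this pair is one of the pairs counted for the class. On a further pair from this class, take the difference at B3LYP-D3(BJ)/def2-SVP to be its value at B3LYP/def2-SVP: within 1.1 kcal/mol of that value eight times out of ten; the lower member stays the lower in 132 of 147 pairs that can be ranked; for a single reaction energy the median shift is 7.4 kcal/mol: at least twice a difference's 0.5 kcal/mol; the counts compare one setting with the other and give no verdict on either level. This pair's own difference changes by 0.8 kcal/mol between the two settings, within the rule's 1.1 kcal/mol; the 4-fluorophenyl member stays the lower member, at B3LYP/def2-SVP and at B3LYP-D3(BJ)/def2-SVP.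

How often such an estimate holds was counted on some computed cases of the class; for further cases it may hold less often.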